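Picture a forecaster with the structures in front of it and the list of bonds that change, and with no number from the calculation at all. You can take the same seat, so here is the reaction: `C=C(C)[C:9](=[CH2:8])[C:7](C)(N)[NH2:4]>>C=C(C)[C:9]1([NH2:4])[CH2:8][C:7]1(C)N`.

What can you read off the drawing? On the left, C7 carries a methyl group and two amino groups, and N4 is the nitrogen of one of them. C9 is double bonded to the methylene carbon C8 and also carries a second alkene unit, so the left side is a diene. On the right, C7, C8 and C9 make a three-membered ring, and N4 now sits on C9. The carbon-nitrogen bond C7-N4 breaks, C9-N4 forms, C7-C8 closes, and C9-C8 drops to a single bond.

How should you get from those structures to a barrier? The forecaster reasoned that the reactant was comfortable, with its diene and the two amino groups on C7. It reasoned that the product would give up the conjugation and would pay for the three-membered ring. The forecaster concluded that the step should be clearly endothermic and that the transition state should look like the product. It judged that a neutral amine with no external push would be a poor leaving group and a weak nucleophile at once. The forecaster pictured C7 bending toward C8 while the nitrogen bridged toward C9, and it thought that geometry awkward. From all this it expected a barrier well above the range of ordinary pericyclic steps. For the transition state it expected a late structure, with C7-C8 still fairly long and C9-N4 partly made and tighter than a loose contact.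

Now turn to the calculation. A word on the convention comes here: energies are given in electronic energy at ωB97M-V/def2-TZVP//B3LYP-D3(BJ)/def2-SVP in the gas phase, unless something else is named, and a barrier is counted from the minimum at the reactant end of the path.

How high is the climb? The calculation gives a 74.7 kcal/mol barrier in electronic energy above the minimum at the reactant end of the path at ωB97M-V/def2-TZVP//B3LYP-D3(BJ)/def2-SVP in the gas phase. The blind forecast of 62.0 kcal/mol for the barrier in electronic energy above the minimum at the reactant end of the path at ωB97M-V/def2-TZVP//B3LYP-D3(BJ)/def2-SVP in the gas phase came out 12.7 kcal/mol too low.

What does the saddle point look like? Start with the ring closure, where the optimised structure has a C7-C8 distance of 2.41 Å at the transition state, set against a C7-C8 distance of 1.53 Å at the product end of the path. The blind forecast of 2.15 Å for C7-C8 at the transition state came out 0.26 Å too short.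

And the bond to the migrating nitrogen? Here the structure has a C9-N4 distance of 1.78 Å, set against a C9-N4 distance of 1.45 Å at the product end of the path. The blind forecast of 2.05 Å for C9-N4 at the transition state came out 0.27 Å too long.

The bond that breaks comes third, and for it the path has a C7-N4 distance of 1.48 Å at the reactant end of the path and a C7-N4 distance of 2.32 Å at the transition state.

Lengths are one measure, and bond orders are another. Note that bond orders are Wiberg bond orders in the IAO basis and charges are IAO charges, at B3LYP-D3(BJ)/def2-SVP. The computed saddle point carries a bond order of 0.10 for C7-C8 at the transition state and a bond order of 0.52 for C9-N4. Next comes a bond order of 1.32 for C9-C8.

What about charge? The path pairs N4 with a charge of -0.57 e at the reactant end of the path with N4 with a charge of -0.66 e at the transition state. Beside that stands C8 with a charge of -0.30 e at the reactant end of the path, paired with C8 with a charge of -0.57 e at the transition state.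

So how far has each bond come? At the ring closure, C7-C8 has made 10% of its change in bond order. On the nitrogen's new partner, C9-N4 has made 51% of its change in bond order. For the bond that breaks, C7-N4 has made 78% of its change in bond order. Across all of them, the three forming and breaking bonds have made 46% of their change in bond order on average. The blind forecast that the transition state would be late does not hold: this is a central transition state.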